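How much does the barrier of this step depend on the level of theory?

Let us begin with the bonds. Two have to be made in `FC(F)(F)[C:2]#[N+:5][O-:9].FC(F)[C:3]1=[CH:7]CCCC1>>FC(F)[C@:3]12CCCC[C@H:7]1[C:2](C(F)(F)F)=[N:5][O:9]2`: C2-C7 and O9-C3. No bond is drawn as broken outright. C7-C3 drops to a single bond, and C2-N5 is drawn triple on the left and double on the right.

Look at what carries these atoms. C2 bears the trifluoromethyl group and is joined to N5, which holds O9. C3 bears the difluoromethyl group and is doubly bonded to C7 in a six-membered ring. As drawn, from left to right, this step is a 1,3-dipolar cycloaddition of a nitrile oxide to an alkene.

At the saddle point, the reacting atoms C2, N5, O9, C3 and C7 form a ring of five atoms. This saddle point and the minima on both sides were optimised at B3LYP-D3(BJ)/def2-SVP. Every other level you will meet here is a single-point energy on those geometries.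

That leaves two open questions. What does moving away from the geometry's own level do to the barrier? And how high is the barrier at each level?

Before any energy, one convention: what follows is electronic energy at B3LYP-D3(BJ)/def2-SVP in the gas phase, with each barrier counted from the separated molecules, wherever nothing else is named.

Start by keeping the functional and changing the basis set. With B3LYP-D3(BJ)/def2-SVP as the reference, B3LYP-D3(BJ)/def2-TZVP//B3LYP-D3(BJ)/def2-SVP gives a barrier, counted from the separated molecules, that is 4.6 kcal/mol higher, in electronic energy in the gas phase.

Two levels remain, and they share a basis set. With B3LYP-D3(BJ)/def2-SVP as the reference, B3LYP/6-31G(d)//B3LYP-D3(BJ)/def2-SVP gives a barrier, counted from the separated molecules, that is 6.9 kcal/mol higher, in electronic energy in the gas phase. With that basis set kept, the functional now changes. With B3LYP-D3(BJ)/def2-SVP as the reference, M06-2X/6-31G(d)//B3LYP-D3(BJ)/def2-SVP gives a barrier, counted from the separated molecules, that is 3.2 kcal/mol higher, in electronic energy in the gas phase.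

Now for the barriers themselves, in the same order. The geometry's own level gives a 6.8 kcal/mol barrier at B3LYP-D3(BJ)/def2-SVP in the gas phase, in electronic energy, above the separated molecules. The level with the changed basis set gives an 11.4 kcal/mol barrier at B3LYP-D3(BJ)/def2-TZVP//B3LYP-D3(BJ)/def2-SVP in the gas phase, in electronic energy, above the separated molecules. The next single point yields a 13.7 kcal/mol barrier at B3LYP/6-31G(d)//B3LYP-D3(BJ)/def2-SVP in the gas phase, in electronic energy, above the separated molecules. The last level comes out at a 10.0 kcal/mol barrier at M06-2X/6-31G(d)//B3LYP-D3(BJ)/def2-SVP in the gas phase, in electronic energy, above the separated molecules.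

What about the product side of the path?

For the formation of the fused product, the geometry's own level gives a -48.9 kcal/mol reaction energy at B3LYP-D3(BJ)/def2-SVP in the gas phase, in electronic energy, between the separate, relaxed molecules of the two sides. Its partner with the changed basis set gives a -42.0 kcal/mol reaction energy at B3LYP-D3(BJ)/def2-TZVP//B3LYP-D3(BJ)/def2-SVP in the gas phase, in electronic energy, between the separate, relaxed molecules of the two sides. The third level yields a -44.2 kcal/mol reaction energy at B3LYP/6-31G(d)//B3LYP-D3(BJ)/def2-SVP in the gas phase, in electronic energy, between the separate, relaxed molecules of the two sides. The calculation closes with a -60.8 kcal/mol reaction energy at M06-2X/6-31G(d)//B3LYP-D3(BJ)/def2-SVP in the gas phase, in electronic energy, between the separate, relaxed molecules of the two sides. Outside that comparison, ωB97M-V/def2-TZVP, which benchmarks usually find more accurate, gives this step a reaction energy of -55.4 kcal/mol on the same geometries. ωB97M-V/def2-TZVP also gives this step a barrier of 12.6 kcal/mol, though it may overshoot there.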